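`C[C:9]#[N+:5][O-:7].COC[C:2](C(=O)OC)=[CH2:6]>>COC[C@@:2]1(C(=O)OC)[O:7][N:5]=[C:9](C)[CH2:6]1`

`[CH:9]#[N+:5][O-:7].COC[C:2](C(=O)OC)=[CH2:6]>>COC[C@@:2]1(C(=O)OC)[O:7][N:5]=[CH:9][CH2:6]1`

Read from left to right, both reactions drawn here are of one class: each is a 1,3-dipolar cycloaddition of a nitrile oxide to an alkene.

One change separates the two structures: the methyl member has a methyl group on C9 of the nitrile oxide, and the hydrogen member has a hydrogen atom there. The varied group sits directly on a reacting atom: C9 gains a bond in this step. In both members the nitrile oxide is the chain C9, N5, O7: a triple bond joins C9 and N5, N5 carries a positive formal charge, and O7 carries a negative one. The alkene partner is the same molecule in both members. Its C6 is a methylene end, double-bonded to C2, and C2 bears a methyl ester group and a methoxymethyl group. Two bonds form, C9-C6 and O7-C2, and none is drawn as breaking. C6-C2 drops to a single bond, and the link between C9 and N5 is drawn double in the product. Each product is a five-membered ring of C2, C6, C9, N5 and O7, with both formal charges gone. C2 is now a ring carbon holding the ester and methoxymethyl groups, and C6 is a ring methylene. The product of the methyl member keeps its methyl group on C9, and that of the hydrogen member keeps its hydrogen atom there.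

A barrier means, for both members, the height above the separated molecules; the energies at both levels rest on the geometries optimised at B3LYP-D3(BJ)/def2-SVP; the kind of energy and the medium stay the same throughout: electronic energy, in the gas phase; at 1.0 kcal/mol or less a gap counts as too close to call. At B3LYP/def2-SVP one finds a barrier of 14.1 kcal/mol for the methyl member and of 14.2 kcal/mol for the hydrogen member; at 0.1 kcal/mol apart the two are too close to call. The barriers at B3LYP-D3(BJ)/def2-SVP are 6.2 kcal/mol for the methyl member and 7.3 kcal/mol for the hydrogen member, a gap of 1.1 kcal/mol with the methyl member as the lower. The barriers move by -7.9 kcal/mol for the methyl member and by -6.9 kcal/mol for the hydrogen member between B3LYP/def2-SVP and B3LYP-D3(BJ)/def2-SVP; taken as the hydrogen member's barrier less the methyl member's, the gap is +0.1 kcal/mol at B3LYP/def2-SVP and +1.1 kcal/mol at B3LYP-D3(BJ)/def2-SVP, a move of 1.0 kcal/mol. For the 781 pairs counted in this class, which 884 reactions make up, by size, the median move is 7.6 kcal/mol for a barrier and 0.5 kcal/mol for a gap, and eight gaps of ten move by 1.2 kcal/mol or less; the order that is called at B3LYP/def2-SVP, in 420 pairs, stands at B3LYP-D3(BJ)/def2-SVP in 353, is turned round in 8 and is too close to call in 59; this pair is one of those counted. Turning to a further pair of the class, the gap at B3LYP/def2-SVP carries over to B3LYP-D3(BJ)/def2-SVP as it is, within 1.2 kcal/mol in eight cases of ten; against a gap's 0.5 kcal/mol, a barrier's own median move is 7.6 kcal/mol: twice as much or more; these numbers are on the change of level alone, not on how true either level is. Worked on this pair: a move of 1.0 kcal/mol, within the allowance of 1.2 kcal/mol; too close to call at B3LYP/def2-SVP, the pair's order is called at B3LYP-D3(BJ)/def2-SVP: the methyl member has the lower barrier.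

How often such an estimate holds was counted on some computed cases of the class; for further cases it may hold less often.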